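`C[Se@@:8](=[O:2])[CH2:5][CH2:6]c1ccoc1>>C[Se:8][OH:2].c1cc([CH:6]=[CH2:5])co1`

`COC(=O)c1ccc([CH2:6][CH2:5][Se@:8](C)=[O:2])cc1>>COC(=O)c1ccc([CH:6]=[CH2:5])cc1.C[Se:8][OH:2]`

Read from left to right, both reactions drawn here are of one class: each is a selenoxide syn elimination.

One swap separates the two structures: the ring on C6 is a furan in the 3-furyl member and a para-substituted benzene in the 4-(methoxycarbonyl)phenyl member. Everything else in the drawing is shared, apart from the configuration at Se8, which has no bearing on the barriers. The furan is a five-membered ring with one oxygen atom, joined to the chain through a carbon one atom removed from that oxygen. The benzene ring carries a methyl ester group para to the chain.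

Note to self on the common part: each reactant is a methyl selenoxide. Se8 carries a methyl group, a double bond to O2 and the two-carbon chain. That chain runs from Se8 to the methylene carbon C5, then to C6, which holds H6 and the ring.

Both reactions are drawn as one step. H6 passes from C6 to O2: H6-O2 forms, while H6-C6 and C5-Se8 break. C6-C5 rises to a double bond, and Se8-O2 drops to a single bond.

The swapped group sits directly on C6, so it is attached to a reacting atom: C6 gives up H6 and becomes one end of the new double bond. No bond inside either ring is among those drawn as changing.

Products: in both members, Se8 ends up with its methyl group and a hydroxyl group made of O2 and the former H6. The other product is an alkene with C5 as its terminal methylene and C6 still bearing the ring.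

Either member's barrier starts from the reactant at its lowest located minimum; all barriers here come from one level, B3LYP-D3(BJ)/def2-SVP, in the gas phase; a gap is called only where it is larger than 1.0 kcal/mol; the geometries come from B3LYP-D3(BJ)/def2-SVP for both kinds of energy, the harmonic frequencies from the same level; a free energy here means 298.15 K and an ideal gas at 1 atm for every molecule.

The 3-furyl member comes to a barrier of 19.6 kcal/mol in electronic energy, the 4-(methoxycarbonyl)phenyl member to one of 17.7 kcal/mol; the gap is 1.9 kcal/mol, and the lower barrier is the 4-(methoxycarbonyl)phenyl member's.

In free energy the barrier is 15.5 kcal/mol for the 3-furyl member and 13.8 kcal/mol for the 4-(methoxycarbonyl)phenyl member; between the two lies a gap of 1.7 kcal/mol, the 4-(methoxycarbonyl)phenyl member being the lower.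

Between electronic energy and free energy the two barriers move by -4.1 kcal/mol (the 3-furyl member) and -3.9 kcal/mol (the 4-(methoxycarbonyl)phenyl member); the 4-(methoxycarbonyl)phenyl member's barrier less the 3-furyl member's makes a gap of -1.9 kcal/mol before the change and of -1.7 kcal/mol after, a move of 0.2 kcal/mol.

Taking the counted pairs of the class together, 76 pairs of 74 reactions, a single barrier moves by a median of 3.9 kcal/mol, the gap of a pair by a median of 0.4 kcal/mol, signs left aside; eight of ten gaps stay within 0.9 kcal/mol; of the 50 pairs whose gap is called in electronic energy, the order in free energy is the same in 40, the reverse in 1 and too close to call in 9; this pair is among those counted.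

Where a further pair of the class comes in, the gap in free energy is usually found within 0.9 kcal/mol of the gap in electronic energy; the barriers themselves move at least twice as far: 3.9 kcal/mol in the median against 0.4 kcal/mol; these numbers are on the change of the kind of energy alone, not on how true the harmonic treatment is.

This pair's gap moves by 0.2 kcal/mol, within the allowance of 0.9 kcal/mol; the pair's order holds: the 4-(methoxycarbonyl)phenyl member has the lower barrier in electronic energy and in free energy.

How often such an estimate holds was counted on some computed cases of the class; for further cases it may hold less often.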